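`C[N:9]=[C:7]=[N:4]C.COc1cccc([C:6](=[O:5])[OH:10])c1`

N9-H10, C7-O5, O10-H10: which of these bonds have to be made and which broken when you read `C[N:9]=[C:7]=[N:4]C.COc1cccc([C:6](=[O:5])[OH:10])c1>>COc1cccc([C:6]([O:5]/[C:7]([NH:9]C)=[N:4]\C)=[O:10])c1`? As drawn, from left to right, this step is an addition of a carboxylic acid to a carbodiimide over a ring of six, giving the O-acylisourea.

Start on the left. What do you have there? The carbodiimide `C[N:9]=[C:7]=[N:4]C` is a chain of N4, C7 and N9 joined by two double bonds, with a methyl group on each nitrogen. Beside it stands the carboxylic acid `COc1cccc([C:6](=[O:5])[OH:10])c1`. Its carbon C6 carries O5 as the carbonyl oxygen and O10 as the hydroxyl oxygen, and H10 is bound to O10. C6 also bears a benzene ring, and that ring has a methoxy group meta to C6.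

Now look to the right, at the product `C/[N:4]=[C:7](/[NH:9]C)[O:5][C:6](=[O:10])c1cccc(OC)c1`, a single molecule. Which bonds are new? N9-H10 forms, and C7-O5 forms. Which bond is gone? O10-H10 breaks. H10 is bound to O10 on the left and to N9 on the right. Which oxygen does C7 take? It takes O5, the carbonyl oxygen of the acid, and O5 becomes a bridge between C6 and C7. What has to give way in the double bonds? N9-C7 drops to a single bond, and O5-C6 drops to a single bond as well. C6-O10 rises to a double bond, and O10 ends as the carbonyl oxygen on C6. What does C7, the central carbon of the carbodiimide, hold on the right? It holds O5, N9 and N4, and N9 now bears the former H10 beside its methyl group. Neither side of the drawing carries a formal charge.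

Both reaction energies are differences between the separate, relaxed molecules of the two sides, product side less reactant side; the geometries, the harmonic frequencies and the energies all come from one level, B3LYP-D3(BJ)/def2-SVP in the gas phase; in this class two molecules become one; free energies are for ideal gases at 298.15 K, each species at 1 atm. For this step the calculation gives a reaction energy of -21.1 kcal/mol in electronic energy and of -6.2 kcal/mol in free energy: its correction is +14.9 kcal/mol. +12.9 kcal/mol is the entropy term by itself: two freely moving molecules have become one, which trades translation and rotation for vibration; the rest of the correction, +2.0 kcal/mol, is zero-point energy and thermal enthalpy. Across all classes, over 22,021 computed steps in which two molecules become one (none larger than 28 non-hydrogen atoms), the corrections centre on a median of +18.1 kcal/mol, with four in five between +16.1 kcal/mol and +19.7 kcal/mol; a step of an unknown class can go by this: add 18.1 kcal/mol to its electronic reaction energy, give or take 2.0 kcal/mol. That margin comes from the classes counted, most of them cycloadditions, and does not hold for every class: many steps that join two molecules add only about 15 kcal/mol. Set apart as this class, 49 counted steps show a median correction of +15.1 kcal/mol, with +14.5 kcal/mol to +16.5 kcal/mol for four in five; the step told here stands inside that range. Knowing the class sharpens the estimate: add 15.1 kcal/mol to the electronic reaction energy of a further step to reach the one in free energy, margin 1.4 kcal/mol (how far that range reaches from its median); both margins are on the correction between the two kinds of energy, neither on the level's own error. This step by the coarser rule: -3.0 kcal/mol, against -6.2 kcal/mol from the calculation, a gap of 3.2 kcal/mol, outside that rule's margin of 2.0 kcal/mol. The class's rule yields -21.1 kcal/mol plus 15.1 kcal/mol, that is -6.0 kcal/mol, and leaves 0.2 kcal/mol to the computed -6.2 kcal/mol: inside the class's margin of 1.4 kcal/mol; the nearer estimate is the class's.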